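The bonds at stake can be read from the reaction as drawn, `Clc1ccc([Se@@:8]([CH2:4][CH3:3])=[O:9])cc1>>[CH2:3]=[CH2:4].Clc1ccc([Se:8][OH:9])cc1`: H3-O9 forms, H3-C3 breaks, C4-Se8 breaks and C3-C4 rises to a double bond. The step drawn here, read from left to right, is a selenoxide syn elimination.

The reactant `Clc1ccc([Se@@:8]([CH2:4][CH3:3])=[O:9])cc1` has one selenium atom, Se8, carrying three groups as drawn: an ethyl group through C4, the oxygen O9 through a double bond, and a para-chlorophenyl ring through a ring carbon. The configuration at Se8 is drawn as defined. C4 is the methylene end of the ethyl group, bonded to Se8 and to C3, and it bears two hydrogens, neither of them labelled. C3 is the methyl end, bearing three hydrogens, and H3 is the one of those three that takes part. O9 bears no hydrogen in the reactant and is bonded to Se8 alone. The reacting atoms thus lie along a chain as drawn: H3 on C3, C3 on C4, C4 on Se8, Se8 on O9.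

Now the changes, bond by bond. H3-O9 forms, and O9 acquires a hydrogen. H3-C3 breaks, and the methyl end gives up H3. C4-Se8 breaks, and the two-carbon unit parts from selenium. C3-C4 rises to a double bond, and C3 and C4 leave as `[CH2:3]=[CH2:4]`, in which each carbon carries two hydrogens. The selenium keeps O9 and its aryl ring: in `Clc1ccc([Se:8][OH:9])cc1`, Se8 is joined by single bonds to the ring carbon and to O9, and O9 bears the former H3. One bond forms and two bonds break, with C3-C4 counted in neither.

The chlorine stands para to selenium in reactant and product alike and is itself no reacting atom. Apart from that aryl ring on Se8, the reacting atoms bear hydrogens alone: C3 and C4 carry no alkyl branch, no heteroatom and no unsaturated group. Every atom in the reactant and in both products is drawn with no formal charge.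

At B3LYP-D3(BJ)/def2-SVP in the gas phase: electronic energies, counted from the minimum at the reactant end of the path; a bond's progress is the share made of its change in Wiberg bond order between the path's two ends. 18.9 kcal/mol is the barrier, -1.6 kcal/mol the reaction energy. The saddle point in numbers: H3-O9 1.31 Å (bond order 0.39), H3-C3 1.31 Å (bond order 0.51) and C4-Se8 2.51 Å (bond order 0.43). 48%: so far, on the mean, the three forming and breaking bonds have come at the saddle point; over 35 steps of the class, computed alike, the median is 46%, and the middle eight tenths run from 44% to 48%: this step lies at the upper edge of that span, within a point of its end. Up to a reaction energy of -6.7 kcal/mol, their median, these steps make up the more downhill half, with saddle points at a median of 46%; the other half at 47%: within a point of each other: in this class the two halves do not part; this step is of the less downhill half. Three classes, computed alike and ordered by their median reaction energies, each with that median and, behind it, the median of how far the bonds have come at its saddle points: 78 steps of the kind a Diels-Alder reaction with an alkyne as the dienophile: -54.9 kcal/mol, 29%; this step's own class, 35 steps: -6.7 kcal/mol, 46%; 35 steps of the kind a [2+2] cycloreversion of a beta-lactam to an alkene and an isocyanate: +13.6 kcal/mol, 66%. A next step of this step's class has 2 points to allow for around the class's median: eight of ten or more of its steps keep within that. This step's barrier is better taken from ωB97M-V/def2-TZVP, which on the same geometries gives 26.7 kcal/mol.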